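In `Br[c:3]1o[cH:4][cH:7][cH:1]1` the five-membered ring holds one oxygen atom, and both carbons next to that oxygen are reacting atoms: C3 bears the bromine, C4 bears a hydrogen. Between them run C1 and C7, each with a hydrogen. The partner `C[N:9]=[O:6]` offers a nitrogen-oxygen double bond, with a methyl group on N9 and nothing on O6. In the product `C[N:9]1[C@@:3]2(Br)O[C@H:4]([CH:7]=[CH:1]2)[O:6]1` the bond C3-N9 forms and the bond C4-O6 forms, so the nitrogen ends up on the carbon that carries the bromine. Within the former ring, C3-C1 drops to a single bond and C7-C4 drops to a single bond, C1-C7 rises to a double bond, and N9-O6 drops to a single bond. At the transition state the reacting atoms form a ring of six atoms, and its shape is endo.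

How high is the saddle point, and how does the answer depend on the way the height is quoted? A convention comes in here: barriers are counted from the separated molecules; unless something else is named they are given in electronic energy, in the gas phase, at ωB97M-V/def2-TZVP//B3LYP-D3(BJ)/def2-SVP. In that convention the calculation gives a barrier of 18.4 kcal/mol in electronic energy above the separated molecules at ωB97M-V/def2-TZVP//B3LYP-D3(BJ)/def2-SVP in the gas phase.

The kind of energy is varied next. With the vibrational ground state included, the same saddle point has a barrier of 20.5 kcal/mol in electronic energy with zero-point energy above the separated molecules at ωB97M-V/def2-TZVP//B3LYP-D3(BJ)/def2-SVP in the gas phase. The enthalpy of activation is the difference in enthalpy between the transition state and the starting molecules, thermal terms of each included. Its computed value here is a barrier of 19.3 kcal/mol in enthalpy above the separated molecules at ωB97M-V/def2-TZVP//B3LYP-D3(BJ)/def2-SVP in the gas phase. What does the step to free energy do? On the thermal corrections of the geometry's own level, going from electronic energy to free energy (harmonic, 1 atm) at B3LYP-D3(BJ)/def2-SVP in the gas phase raises the barrier, counted from the separated molecules, by 15.6 kcal/mol. The result is a barrier of 34.0 kcal/mol in free energy (harmonic, 1 atm) above the separated molecules at ωB97M-V/def2-TZVP//B3LYP-D3(BJ)/def2-SVP in the gas phase. Treating the low modes after Grimme leaves a barrier of 34.0 kcal/mol in free energy (low modes after Grimme, 1 atm) above the separated molecules at ωB97M-V/def2-TZVP//B3LYP-D3(BJ)/def2-SVP in the gas phase. With the standard state changed as well, the optimised structures yield a barrier of 32.1 kcal/mol in free energy (low modes after Grimme, 1 M) above the separated molecules at ωB97M-V/def2-TZVP//B3LYP-D3(BJ)/def2-SVP in the gas phase.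

The level of theory is a separate choice: with the saddle point and the minima on both sides kept as optimised at B3LYP-D3(BJ)/def2-SVP, the barrier in electronic energy above the separated molecules in the gas phase comes to 12.9 kcal/mol at B3LYP-D3(BJ)/def2-SVP, 16.4 kcal/mol at ωB97X-D/def2-SVP, 20.2 kcal/mol at ωB97X-D/def2-TZVP and 18.4 kcal/mol at ωB97M-V/def2-TZVP. Against the geometry's own level, in electronic energy in the gas phase, the change from B3LYP-D3(BJ)/def2-SVP to ωB97X-D/def2-SVP//B3LYP-D3(BJ)/def2-SVP raises the barrier, counted from the separated molecules, by 3.6 kcal/mol. With the other basis set, in electronic energy in the gas phase, the change from B3LYP-D3(BJ)/def2-SVP to ωB97X-D/def2-TZVP//B3LYP-D3(BJ)/def2-SVP raises the barrier, counted from the separated molecules, by 7.3 kcal/mol.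

The medium comes at the end, with two continuum models for each of two solvents. For toluene, going from the gas phase to a conductor-like polarizable continuum model of toluene at B3LYP-D3(BJ)/def2-SVP, in electronic energy, moves the barrier, counted from the separated molecules, by 0.3 kcal/mol, which counts as about the same, and going from the gas phase to the SMD (solvation model based on density) continuum model of toluene at B3LYP-D3(BJ)/def2-SVP, in electronic energy, moves the barrier, counted from the separated molecules, by 0.6 kcal/mol, which counts as about the same. For acetonitrile, going from the gas phase to a conductor-like polarizable continuum model of acetonitrile at B3LYP-D3(BJ)/def2-SVP, in electronic energy, moves the barrier, counted from the separated molecules, by 0.6 kcal/mol, which counts as about the same. In the second model of that solvent, going from the gas phase to the SMD (solvation model based on density) continuum model of acetonitrile at B3LYP-D3(BJ)/def2-SVP, in electronic energy, lowers the barrier, counted from the separated molecules, by 1.3 kcal/mol.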